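`COC(=O)c1cs[c:3]([N:2]=[N+:5]=[N-:8])[n:9]1`

The question is what this ring closure changes, bond by bond, and how high its barrier is. C3 is the ring carbon between the sulfur atom and the ring nitrogen N9, and it carries the azide group through N2. The azide chain runs N2, N5, N8 and is drawn with two double bonds, a positive formal charge on N5 and a negative one on the terminal N8. N9 has two ring neighbours: C3 and the carbon that bears the methyl ester group, so the ester group stands one bond away from N9. The sulfur atom is likewise bonded directly to C3. The last ring position is a carbon with one hydrogen, lying between the ester-bearing carbon and the sulfur atom. The starting ring is five-membered: sulfur, C3, N9 and two carbons.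

The reaction as drawn is `COC(=O)c1cs[c:3]([N:2]=[N+:5]=[N-:8])[n:9]1>>COC(=O)c1cs[c:3]2[n:2][n:5][n:8][n:9]12`. Reading across the arrow, the terminal nitrogen N8 of the chain becomes bonded to N9, and N9-N8 is the one bond that forms. Both sides hold the same atoms: one molecule goes in and one comes out, and nothing leaves. A second five-membered ring now stands in the product, made of C3, N2, N5, N8 and N9, and it shares the C3-N9 bond with the first ring. Four nitrogen atoms lie in a row in this new ring, N2, N5, N8 and N9, and the product is drawn with no formal charges. The ester group and the sulfur atom keep their bonds as drawn, and they stand beside the new ring in the product: the sulfur on C3, the ester-bearing carbon on N9.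

No structure was relaxed in a solvent: each number there rests on single points at the gas-phase geometries and is set against the gas phase; energies are electronic, at B3LYP-D3(BJ)/def2-SVP, the barrier counted from the minimum at the reactant end of the path; 0.5 kcal/mol or less counts as about the same. The calculation finds for this ring closure a barrier of 24.8 kcal/mol in the gas phase. Acetonitrile lowers the barrier by 0.4 kcal/mol in the conductor-like model and lowers it by 1.2 kcal/mol in SMD: the first counts as about the same as in the gas phase. Toluene lowers the barrier by 0.2 kcal/mol in the conductor-like model and lowers it by 0.9 kcal/mol in SMD: the first counts as about the same as in the gas phase. In the conductor-like model the barrier comes out about the same in acetonitrile and in toluene: 0.2 kcal/mol apart. Charges are IAO charges. The labelled atoms are the ring carbon C3, the three chain nitrogens N2, N5 and N8, and the ring nitrogen N9; at them N9-N8 forms, C3-N2 gains double-bond character, and N5-N8 and C3-N9 each give up bond order. The labelled atoms bear 0.38 e less charge, whatever its sign, at the transition state than at the reactant end of the path. Take 100 steps computed alike whose labelled atoms bear over 0.10 e less charge, signs aside, at the transition state: acetonitrile in the conductor-like model lowers the barrier in 31 of them, leaves it about the same in 36 and raises it in 33; this step is among the 36 with about the same barrier; in SMD acetonitrile lowers this step's barrier.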